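How far along its path does the saddle point of the step `COC(=O)C[N+:1](=[CH2:7])[O-:6].N#CC[CH:9]=[CH2:4]>>COC(=O)C[N:1]1[CH2:7][CH2:4][C@@H:9](CC#N)[O:6]1` lie, and where does that place the step among its like?

The ring of reacting atoms at the saddle point has five members, N1, C7, C4, C9 and O6, and it closes from O6 back to N1; the shape of this saddle point is endo.

The step drawn here, read from left to right, is a 1,3-dipolar cycloaddition of a nitrone to an alkene.

The nitrone `[CH2:7]=[N+:1]([O-:6])CC(=O)OC` supplies three of those atoms, in the chain C7, N1, O6. C7 is a methylene end, joined to N1 by a double bond, and it carries two hydrogens and nothing else. N1 bears the formal positive charge. O6 bears the formal negative charge, and it is joined to N1 by a single bond and to no other atom. The remaining substituent on N1 is a methylene group that carries a methyl ester, so the ester carbonyl carbon stands one carbon away from N1.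

The alkene `[CH2:4]=[CH:9]CC#N` supplies the other two atoms. C4 is its terminal methylene, with two hydrogens and no other substituent. C9 carries one hydrogen and a cyanomethyl group, so the cyano group stands one carbon away from C9.

Two bonds form. C7-C4 joins the methylene end of the nitrone to the terminal carbon of the alkene, and O6-C9 joins the oxygen to the carbon that bears the cyanomethyl group. C7-N1 drops to a single bond, and C4-C9 drops to a single bond.

The product `COC(=O)C[N:1]1[CH2:7][CH2:4][C@@H:9](CC#N)[O:6]1` is an isoxazolidine, a saturated five-membered ring in which nitrogen and oxygen are neighbours. As drawn, it has no formal charges. In this ring, N1 keeps the side chain with the methyl ester, and C7 and C4 are two adjacent methylene groups. C9 lies between C4 and O6, keeps its cyanomethyl group and its hydrogen, and is drawn as a stereocentre of one defined configuration.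

Energies are electronic, at B3LYP-D3(BJ)/def2-SVP in the gas phase, counted from the complex of the two partners; how far a bond has come means the share made of its change in Wiberg bond order between the path's two ends. 14.4 kcal/mol up to the saddle point, -26.6 kcal/mol from end to end of the path. The saddle point has C7-C4 at 2.11 Å (bond order 0.44) and O6-C9 at 2.14 Å (bond order 0.34). On the mean the two forming bonds have come 39% of their way at the saddle point; the 415 steps of its class computed alike show a median of 39%, eight of ten between 30% and 42%: this step lies inside that span. Halved at the median of their reaction energies, -20.9 kcal/mol, these steps show a median of 37% at the saddle points of the more downhill half and of 41% in the other half: in this class the bonds have come less far at the saddle points of the more downhill steps; this step is of the more downhill half. Its class beside two others computed alike, in the order of their median reaction energies; each gives that median and the median of how far the bonds have come at the saddle points: a Diels-Alder reaction with an alkyne as the dienophile, 78 steps: -54.9 kcal/mol, 29%; this step's class, 415 steps: -20.9 kcal/mol, 39%; a [2+2] cycloreversion of a beta-lactone to a ketene and a carbonyl compound, 143 steps: +25.4 kcal/mol, 62%.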